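Start with the groups around the reacting carbons. In the diene `[CH2:3]=[CH:9]/[CH:1]=[CH:2]/Br` a bromine sits on C2, one terminus of the four-carbon chain, while the other terminus, C3, is an unsubstituted methylene end. In the alkene `[CH2:7]=[C:6](Br)C(=O)OC` the carbon C6 carries both a bromine and the methyl ester group, and C7 is a methylene end.

Which bonds must change to reach `COC(=O)[C@:6]1(Br)[CH2:3][CH:9]=[CH:1][C@@H:2](Br)[CH2:7]1`? C3-C6 forms and C2-C7 forms, so a six-membered carbon ring closes. C3-C9 drops to a single bond, C1-C2 drops to a single bond, and C6-C7 drops to a single bond. C9-C1 rises to a double bond. The methylene end of each molecule thus meets the substituted end of the other. In the product the two bromine-bearing carbons, C2 and C6, are both joined to C7.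

What does the saddle point look like? The reacting atoms form a ring of six atoms, the diene is s-cis, and the approach is exo.

How high is the barrier, and is there one number for it? A figure says nothing until its convention is fixed, and here barriers are counted from the separated molecules; unless something else is named they are given in electronic energy, in the gas phase, at ωB97M-V/def2-TZVP//B3LYP-D3(BJ)/def2-SVP. Under that convention the saddle point stands behind a barrier in electronic energy above the separated molecules at ωB97M-V/def2-TZVP//B3LYP-D3(BJ)/def2-SVP in the gas phase that comes to 17.8 kcal/mol.

What do other levels return for the same geometries? Set side by side, the barrier in electronic energy above the separated molecules in the gas phase, always with the saddle point and the minima on both sides as optimised at B3LYP-D3(BJ)/def2-SVP, comes to 11.5 kcal/mol at B3LYP-D3(BJ)/def2-SVP, 17.4 kcal/mol at M06-2X/def2-TZVP, 19.8 kcal/mol at ωB97X-D/def2-TZVP and 17.8 kcal/mol at ωB97M-V/def2-TZVP.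

How does each value stand against the level that supplied the geometry? For one functional, in electronic energy in the gas phase, the change from B3LYP-D3(BJ)/def2-SVP to M06-2X/def2-TZVP//B3LYP-D3(BJ)/def2-SVP raises the barrier, counted from the separated molecules, by 5.9 kcal/mol. For another, in electronic energy in the gas phase, the change from B3LYP-D3(BJ)/def2-SVP to ωB97X-D/def2-TZVP//B3LYP-D3(BJ)/def2-SVP raises the barrier, counted from the separated molecules, by 8.3 kcal/mol.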